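`CO[B:5](OC)[C@H:1]1[CH:4]=[CH:7][CH:3]=[C:8]1c1ccncc1>>CO[B:5](OC)[C@@:8]1(c2ccncc2)[CH:1]=[CH:4][CH:7]=[CH:3]1`

`CO[B:5](OC)[C@@H:1]1[CH:4]=[CH:7][CH:3]=[C:8]1CC#N>>CO[B:5](OC)[C@:8]1(CC#N)[CH:1]=[CH:4][CH:7]=[CH:3]1`

As drawn, from left to right, either reaction is a [1,5]-sigmatropic shift of a boryl group around a cyclopentadiene ring.

Both reactions share one reacting frame. In each, a dimethoxyboryl group, a boron atom carrying two methoxy groups, is bonded through B5 to C1 of a cyclopentadiene ring. That ring has five carbon atoms. C1 is its one saturated carbon and also carries a hydrogen. Going round from C1, the ring atoms are C4, C7, C3 and C8, and C8 is bonded back to C1. The reactant has its double bonds at C7-C4 and C8-C3. For both members, the B5-C8 bond forms and the B5-C1 bond breaks, so boron passes from C1 to the neighbouring ring carbon C8. In the same step, C8-C3 drops to a single bond and C7-C4 drops to a single bond, while C1-C4 rises to a double bond and C3-C7 rises to a double bond.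

The one group that differs stands on C8. In the 4-pyridyl member it is a pyridine ring joined through the carbon opposite its nitrogen; in the cyanomethyl member it is a methylene carrying a cyano group. It sits directly on the atom that receives boron, and next to C1, the atom that gives boron up. Each product is again a cyclopentadiene. Its saturated ring carbon is C8, which bears the boryl group and the varied group, and C1 keeps its hydrogen.

Each structure is the one optimised in the gas phase, and the solvent model is laid on it by a single point; the barriers are told in electronic energy, all of them at B3LYP-D3(BJ)/def2-SVP; a barrier means, for both members, the height above the reactant at its lowest located minimum; gaps of 1.0 kcal/mol or less are left uncalled.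

In the gas phase, the 4-pyridyl member has a barrier of 21.9 kcal/mol and the cyanomethyl member one of 21.9 kcal/mol: the two are the same to the tenth, too close to call.

In a conductor-like polarizable continuum model of acetonitrile the calculation gives 21.1 kcal/mol for the 4-pyridyl member and 19.6 kcal/mol for the cyanomethyl member; the gap is 1.5 kcal/mol, and the lower barrier is the cyanomethyl member's.

The 4-pyridyl member's barrier moves by -0.8 kcal/mol from the gas phase to the conductor-like model of acetonitrile, the cyanomethyl member's by -2.3 kcal/mol; the cyanomethyl member's barrier less the 4-pyridyl member's makes a gap of 0.0 kcal/mol before the change and of -1.5 kcal/mol after, a move of 1.5 kcal/mol.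

Over 71 counted pairs, made of 53 reactions of this class, by size, the median move is 0.1 kcal/mol for a barrier and 0.2 kcal/mol for a gap, and eight gaps of ten move by 0.9 kcal/mol or less; of the 45 pairs whose gap is called in the gas phase, the order is kept in the conductor-like model of acetonitrile by 30, turned round by none and too close to call for 15; this pair is among those counted.

Where a further pair of the class comes in, what the gap is in the gas phase serves as the estimate in the conductor-like model of acetonitrile, and 0.9 kcal/mol is what eight of ten keep within; against a gap's 0.2 kcal/mol, a barrier's own median move is 0.1 kcal/mol: no more; what is counted is how the change of medium carries through a pair, not the error of the continuum model.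

With 1.5 kcal/mol, the move of this pair's gap lies beyond the 0.9 kcal/mol that eight of ten keep; too close to call in the gas phase, the pair's order is called in the conductor-like model of acetonitrile: the cyanomethyl member has the lower barrier.

How often such an estimate holds was counted on some computed cases of the class; for further cases it may hold less often.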